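`CC[N+:1](=[CH2:3])[O-:9].COC(=O)C[C:8](C)=[CH2:5]`

Two bonds have to be made here, C3-C5 and O9-C8, and I take them from the reaction as drawn: `CC[N+:1](=[CH2:3])[O-:9].COC(=O)C[C:8](C)=[CH2:5]>>CC[N:1]1[CH2:3][CH2:5][C@@:8](C)(CC(=O)OC)[O:9]1`.

I read the left side atom by atom. N1 bears the positive charge and O9 the negative one. N1 carries an ethyl group, a double bond to C3 and a single bond to O9. In the other molecule, C5 is a methylene end joined by a double bond to C8. C8 also carries a methyl group and a methylene arm that ends in the methyl ester group.

Now the right side. N1 and O9 carry no formal charge any more. C3 is bonded to C5, and O9 is bonded to C8. The atoms N1, C3, C5, C8 and O9 make a ring of five atoms, and the link between N1 and O9 closes it. C8 is now a stereocentre, with the methyl group and the ester arm on it. N1 keeps its ethyl group.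

I count the changes as drawn. Two bonds form. C3-N1 drops to a single bond. C5-C8 drops to a single bond. Nothing on the drawing breaks, and the two molecules become one.

As drawn, from left to right, this step is a 1,3-dipolar cycloaddition of a nitrone to an alkene.

The path runs in one stage.

What stays open for me is where the saddle point stands on the path and how high it is. I fix the terms for the numbers. The setting, unless another is named: electronic energy, B3LYP-D3(BJ)/def2-SVP, the gas phase, with a barrier measured from the complex of the two partners. The charges are IAO charges and the bond orders are of Wiberg's kind, in the IAO basis.

I begin by watching C3 and C5, and O9 and C8. 26% into the stretch of the path in which the bonds change, the electronic energy at B3LYP-D3(BJ)/def2-SVP in the gas phase stands at 10.7 kcal/mol above the complex of the two partners; C3-C5 is 2.42 Å long (bond order 0.16), O9-C8 is 2.40 Å long (0.12).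

Where does the transition state lie? The transition state lies at 47% of the stretch of the path in which the bonds change.

How high does it stand? The calculation finds a barrier that comes to 14.9 kcal/mol in electronic energy above the complex of the two partners at B3LYP-D3(BJ)/def2-SVP in the gas phase. Beside it stands a barrier that comes to 18.3 kcal/mol in electronic energy above the complex of the two partners at ωB97M-V/def2-TZVP//B3LYP-D3(BJ)/def2-SVP in the gas phase.

Is this transition state early or late? At the transition state the two forming bonds stand, on average, at 38% of their change in bond order; under 40% counts as early and over 60% as late, so it is early; the per cent of the stretch measures something else, the place on the way.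

I look at C3-C5 and O9-C8 once more. 97% into the stretch of the path in which the bonds change, the electronic energy at B3LYP-D3(BJ)/def2-SVP in the gas phase stands at 13.0 kcal/mol below the complex of the two partners; C3-C5 is 1.56 Å long (bond order 0.97), O9-C8 is 1.64 Å long (0.81). From the point at 97% of that stretch the energy has 7.4 kcal/mol yet to fall to the minimum at the product end of the path. The step as a whole has a -20.4 kcal/mol reaction energy in electronic energy between the minima at the two ends of the path at B3LYP-D3(BJ)/def2-SVP in the gas phase.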